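What has to happen in the step `C=[N:6][CH3:8].[H]/[N:5]=[CH:2]/O>>C=[N:6][CH:2](O)[NH:5][CH3:8]`, and what barrier does it have?

Let us start from the bonds: N6-C2 and C8-N5 have to be made, C8-N6 has to be broken, and C2-N5 drops to a single bond. In this step, as in every member of its class, two carbon-nitrogen bonds form, a carbon-nitrogen bond breaks and a carbon-nitrogen double bond becomes a single bond; the members are steps that start from two molecules, all from a public data set and recomputed here. For the class it counts which bonds change and which of them share an atom, nothing else in the molecules; no member has more than 10 non-hydrogen atoms.

Now look at the two molecules that meet. One is `C=[N:6][CH3:8]`, a chain of three non-hydrogen atoms: N6 stands in the middle, joined by a double bond to a methylene end and by a single bond to the methyl carbon C8. The other is `[H]/[N:5]=[CH:2]/O`, which also has three non-hydrogen atoms besides its hydrogens: C2 bears a hydroxyl group and one hydrogen, and N5, at the other end of the double bond, bears one hydrogen.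

The methyl carbon C8 changes its nitrogen, from N6 to N5. The nitrogen N6, in exchange, takes up C2, the carbon to which N5 is double-bonded in the reactant. At the saddle point the reacting atoms N6, C2, N5 and C8 form a ring of four atoms.

The product `C=[N:6][CH:2](O)[NH:5][CH3:8]` is an open chain. Its new bonds give C2 four single-bonded neighbours: N6, N5, the hydroxyl oxygen and a hydrogen. N5 now bears C8 and one hydrogen, and N6 bears C2 and the methylene end.

The two barriers are taken from the separated molecules; one level serves throughout, B3LYP-D3(BJ)/def2-SVP, for geometries and harmonic frequencies too; free energies are for ideal gases at 1 atm each, 298.15 K; in this class two molecules meet at the saddle point. A Gibbs free energy of activation adds to the electronic barrier the changes in zero-point energy, thermal enthalpy and, times minus the temperature, entropy. A correction of +11.9 kcal/mol leads from this step's barrier of 74.5 kcal/mol in electronic energy to 86.4 kcal/mol in free energy. The entropy term alone comes to +12.5 kcal/mol: at the saddle point two molecules move as one unit, and free motion has turned into vibration. Four in five of 102 counted steps of the class show a correction from +12.0 kcal/mol to +15.1 kcal/mol, median +13.9 kcal/mol; this step's correction lies under that range. For a further step of the class: its electronic barrier plus 13.9 kcal/mol, margin 1.9 kcal/mol: enough in at least four of five counted steps. Applied here the rule yields 88.4 kcal/mol, the calculation 86.4 kcal/mol; that leaves 2.0 kcal/mol, which is outside the margin.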